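`C=CC[N:1]=[N+:7]=[N-:3].C/[CH:9]=[CH:2]\[N+](=O)[O-]`

The question is what replacing the trifluoromethoxy group on C2 by a nitro group does to the barrier of this azide cycloaddition and to its transition state.

As drawn, the nitro member is `C=CC[N:1]=[N+:7]=[N-:3].C/[CH:9]=[CH:2]\[N+](=O)[O-]>>C=CC[N:1]1[N:7]=[N:3][C@@H:2]([N+](=O)[O-])[C@H:9]1C`, and the trifluoromethoxy member is `C=CC[N:1]=[N+:7]=[N-:3].C/[CH:9]=[CH:2]\OC(F)(F)F>>C=CC[N:1]1[N:7]=[N:3][C@@H:2](OC(F)(F)F)[C@H:9]1C`. Each alkene carries a methyl group on C9 and the varied group on C2. N1 is the azide nitrogen bearing the allyl group, and N3 is the terminal one. Two bonds form, N1-C9 and N3-C2, and a five-membered ring closes. The one change sits directly on C2, an atom that gains a bond.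

From the structures, the forecaster reasoned that the nitro group would pull the empty orbital of the alkene down strongly. It expected charge arriving at C2 to spread into that group. The forecaster mistakenly thought the pairing of N3 with C2 would be a poor match of orbital coefficients, and that this would cost something; it is in fact the matched pairing, with the azide's nucleophilic N1 meeting the nitroalkene's electrophilic C9. The trifluoromethoxy alkene was expected to be a weak enol ether with its oxygen donation drained by the trifluoromethyl group. Its frontier gaps with the azide were mistakenly taken to be wider in both directions (the gap from its filled π orbital to the azide's empty orbital is narrower than for the nitroalkene), and it was expected to have no good way to carry charge at either carbon. The forecaster concluded that the nitro member would have the lower barrier, by a margin that the supposedly mismatched pairing would keep in check.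

Unless something else is named, an energy here is an electronic energy at ωB97M-V/def2-TZVP on geometries from B3LYP-D3(BJ)/def2-SVP in the gas phase and a barrier is counted from the separated molecules. The blind forecast that the nitro member would have the lower barrier holds: the barrier in electronic energy above the separated molecules at ωB97M-V/def2-TZVP//B3LYP-D3(BJ)/def2-SVP in the gas phase for the trifluoromethoxy member, 22.2 kcal/mol, is higher than that for the nitro member, 16.3 kcal/mol. As to the size of the gap, the blind forecast of 3.0 kcal/mol for the gap by which the nitro member would lie below the other, both barriers taken in electronic energy above the separated molecules at ωB97M-V/def2-TZVP//B3LYP-D3(BJ)/def2-SVP in the gas phase, came out 2.9 kcal/mol too small. In the calculation, the barrier in electronic energy above the separated molecules at ωB97M-V/def2-TZVP//B3LYP-D3(BJ)/def2-SVP in the gas phase of the nitro member lies 5.9 kcal/mol below that of the trifluoromethoxy member.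

What do the two transition states look like? The charges are IAO charges and the bond orders are of Wiberg's kind, in the IAO basis, at B3LYP-D3(BJ)/def2-SVP. The group stands on C2, the place to begin. At that carbon, the charge on C2 at the transition state of the nitro member, -0.15 e, is more negative than that at the transition state of the trifluoromethoxy member, 0.02 e. At the other end of the N3-C2 bond, the charge on N3 at the transition state of the trifluoromethoxy member, -0.18 e, is more negative than that at the transition state of the nitro member, -0.14 e. The other new bond is N1-C9: the charge on N1 at the transition state of the trifluoromethoxy member, -0.21 e, is more negative than that at the transition state of the nitro member, -0.18 e, and the charge on C9 at the transition state of the nitro member, -0.06 e, is more positive than that at the transition state of the trifluoromethoxy member, -0.10 e.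

How far have the two forming bonds come? The mean share of their change in bond order that the two forming bonds have made at the transition state of the trifluoromethoxy member, 35%, and that at the transition state of the nitro member, 36%, are about the same, and the transition state is early in both members. How evenly do they change? The synchronicity at the transition state of the trifluoromethoxy member, 0.97, is larger than that at the transition state of the nitro member, 0.88. At the product end of the step, the reaction energy in electronic energy between the separate, relaxed molecules of the two sides at ωB97M-V/def2-TZVP//B3LYP-D3(BJ)/def2-SVP in the gas phase for the nitro member, -30.7 kcal/mol, is higher than that for the trifluoromethoxy member, -31.9 kcal/mol.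

Which transition-state charge goes along with the barrier in this pair?

In this pair the lower barrier in electronic energy above the separated molecules at ωB97M-V/def2-TZVP//B3LYP-D3(BJ)/def2-SVP in the gas phase goes with the less negative charge on C9 at the transition state.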